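On one side, an alkene with an acetylated nitrogen on one of its carbons; on the other, a peracid on a pentafluorophenyl ring: `CC(=O)N[CH:9]=[CH2:8].Fc1c(F)c(F)c([C:5](=[O:1])[O:7][OH:10])c(F)c1F>>CC(=O)N[C@H:9]1[CH2:8][O:10]1.Fc1c(F)c(F)c([C:5]([OH:1])=[O:7])c(F)c1F`.

As drawn, from left to right, this step is an epoxidation of an alkene by a peracid (the Prilezhaev reaction).

Notes on the alkene: C9 bears the amide nitrogen and one hydrogen, and that nitrogen carries the acetyl group and a hydrogen of its own. C8 is a plain methylene end with two hydrogens. C8 and C9 share the double bond.

Now the oxidant. C5 is the carbonyl carbon, bonded to a carbon of the aryl ring, double-bonded to O1 and single-bonded to O7. O7 links on to O10, and O10 bears H10. The five other ring positions all carry fluorine, and none of those atoms appears among the bonds that change.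

What has to change: O10-O7 breaks, and O10-H10 breaks as well. C8-O10 forms and C9-O10 forms, and C8-C9 drops to a single bond. H10 stays within the atoms of the peracid, passing from O10 to O1, so H10-O1 is a new bond. C5-O1 drops to a single bond, and O7-C5 rises to a double bond.

New in the product from the alkene is a three-membered ring of C8, C9 and O10, an epoxide. C9 now bears O10 and the amide nitrogen and is drawn as a stereocentre of one configuration. The other product is pentafluorobenzoic acid, with the former H10 on O1 and O7 as its carbonyl oxygen.

Gas phase, electronic energies, barriers from the separated molecules; the geometries come from B3LYP-D3(BJ)/def2-SVP. The barrier of this step: 10.4 kcal/mol at B3LYP/def2-SVP; 7.3 kcal/mol at B3LYP-D3(BJ)/def2-SVP; the move, -3.1 kcal/mol. For that change the class's median is -4.3 kcal/mol over 149 steps computed alike; eight of ten lie between -5.4 kcal/mol and -3.5 kcal/mol; this step lies over the upper end of that span. A next step of this class computed alike: its barrier at B3LYP/def2-SVP plus the class's median, give or take 1.1 kcal/mol, is what to expect at B3LYP-D3(BJ)/def2-SVP: it held in eight of ten or more of these steps. Held against this step: the sum, 6.1 kcal/mol, lies 1.2 kcal/mol from the barrier at B3LYP-D3(BJ)/def2-SVP, 7.3 kcal/mol: outside the allowance.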